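`Fc1ccc([C:7]#[N+:1][CH2-:2])cc1.FC[C:6]#[CH:9]>>FC[C:6]1=[CH:9][C:7](c2ccc(F)cc2)=[N:1][CH2:2]1`

`Fc1ccc([C:7]#[N+:1][CH2-:2])cc1.FC(F)C[C:6]#[CH:9]>>Fc1ccc([C:7]2=[N:1][CH2:2][C:6](CC(F)F)=[CH:9]2)cc1`

The two reactions drawn here belong to one class: read from left to right, each is a 1,3-dipolar cycloaddition of a nitrile ylide to an alkyne.

The fluoro member and the difluoromethyl member share one nitrile ylide. Its chain runs from C7 through N1 to C2. C7 carries a phenyl ring with a fluorine atom para to it and is triply bonded to N1, which bears the formal positive charge; C2 is a methylene end with the formal negative charge. The partner in each member is a terminal alkyne, in which the hydrogen-bearing carbon C9 is triply bonded to the internal carbon C6. Two bonds form in both reactions: C7-C9 closes one side of the new ring and C2-C6 closes the other. No bond breaks, and C9-C6 drops to a double bond. The changed group stands on the methylene carbon attached to C6, outside the reacting atoms. In the fluoro member that methylene carbon bears a fluorine atom, and in the difluoromethyl member it bears a difluoromethyl group. Either group is one carbon away from C6, an atom that takes up a new bond. Each product is a five-membered ring with one nitrogen atom. Its ring atoms run C2, N1, C7, C9, C6; C2 is the ring's methylene carbon, and the two ring double bonds are C9-C6 and one between carbon and nitrogen. The aryl ring stays on C7, the substituted methylene carbon on C6.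

Either member's barrier starts from the separated molecules; every barrier below is an electronic energy at B3LYP-D3(BJ)/def2-SVP; no lower barrier is named where the two lie within 1.0 kcal/mol; no structure is optimised anew in the solvent model: the geometries are the gas-phase ones. The fluoro member comes to a barrier of 2.9 kcal/mol in the gas phase, the difluoromethyl member to one of 5.5 kcal/mol: the fluoro member has the lower barrier, by 2.6 kcal/mol. In a conductor-like polarizable continuum model of acetonitrile, the fluoro member has a barrier of 3.4 kcal/mol and the difluoromethyl member one of 6.8 kcal/mol: the fluoro member has the lower barrier, by 3.4 kcal/mol. From the gas phase to the conductor-like model of acetonitrile the fluoro member's barrier moves by +0.5 kcal/mol and the difluoromethyl member's by +1.3 kcal/mol; with its sign, as the difluoromethyl member's barrier less the fluoro member's, the gap reads +2.6 kcal/mol and then +3.4 kcal/mol: a move of 0.8 kcal/mol. Among 242 counted pairs that 245 reactions of the class form, by size, the median move is 1.8 kcal/mol for a barrier and 0.4 kcal/mol for a gap, and eight gaps of ten move by 0.8 kcal/mol or less; of the 167 pairs with a called gap in the gas phase the order is the same in the conductor-like model of acetonitrile for 154, the other way round for none and too close to call for 13; this pair is among those counted. Turning to a further pair of the class, the gap in the conductor-like model of acetonitrile is estimated as the gap in the gas phase, plus or minus 0.8 kcal/mol in eight cases of ten; the barriers themselves move at least twice as far: 1.8 kcal/mol in the median against 0.4 kcal/mol; the 0.8 kcal/mol comes from the spread of the gaps' moves and says nothing of the error of the continuum model. This pair's own move of the gap, 0.8 kcal/mol, lies within the 0.8 kcal/mol that covers eight cases of ten; the pair's order holds: the fluoro member has the lower barrier in the gas phase and in the conductor-like model of acetonitrile.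

How often such an estimate holds was counted on some computed cases of the class; for further cases it may hold less often.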